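`COC[C:6]1=[CH:8][C:2](=O)[C@@H:4]1C#N`

A cyano group and a hydrogen sit on C4, a methoxymethyl group on C6, a hydrogen on C8 and a carbonyl oxygen on C2 in the reaction as drawn: `COC[C:6]1=[CH:8][C:2](=O)[C@@H:4]1C#N>>COC/[C:6]([CH:8]=[C:2]=O)=[CH:4]\C#N`. The step drawn here, read from left to right, is an electrocyclic ring opening of a cyclobutenone to a vinylketene. The reactant is a four-membered carbon ring that holds a ketone and one ring double bond. In it, C2 is the carbonyl carbon, bonded by single bonds to C8 and C4, and the double bond joins C8 and C6. C4 links C2 to C6 and is drawn as a stereocentre with a defined configuration. The product is an open chain with no ring. In this chain, C2 stands at the end as the central carbon of the ketene, with double bonds to the oxygen and to C8. C2-C4 breaks, and the stereocentre at C4 is gone. C6-C4 rises to a double bond. C2-C8 rises to a double bond. C8-C6 drops to a single bond. On the new double bond, C4 bears the cyano group and a hydrogen, and C6 bears the methoxymethyl group and the ketene arm; the cyano group is drawn cis to the methoxymethyl group. The geometries come from B3LYP-D3(BJ)/def2-SVP and stay the same at both levels; reaction energies are differences between the minima at the two ends of the path; the energies are electronic, in the gas phase. The reaction energy of this step is -7.8 kcal/mol at M06-2X/def2-TZVP, -5.0 kcal/mol at ωB97M-V/def2-TZVP, a shift of +2.8 kcal/mol. Among the 127 steps counted for this class, the shift has a median of +2.6 kcal/mol, eight of ten from +2.1 kcal/mol to +3.4 kcal/mol; among those counted, this step lies inside that span. For a further step in this class, the class's rule gives that step's reaction energy at ωB97M-V/def2-TZVP as the one at M06-2X/def2-TZVP plus 2.6 kcal/mol, allowing 0.8 kcal/mol, that span's farthest reach from its median; the margin is on the shift between the two levels alone, not on how accurate either level is. On this step: -7.8 kcal/mol plus 2.6 kcal/mol gives -5.2 kcal/mol, against -5.0 kcal/mol at ωB97M-V/def2-TZVP; the two values lie 0.2 kcal/mol apart, inside the margin.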